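In the dipole `CC(=O)[N-:5][N+:1](C)=[CH2:8]` the reacting carbon C8 is an unsubstituted methylene end, doubly bonded to the positively charged N1, which also bears a methyl group. The other terminus, N5, carries the formal negative charge and is attached to an acetyl group. In the alkene `O=[N+]([O-])[CH:6]=[CH2:7]` the nitro group stands on C6, and C7 is a plain methylene end. The product `CC(=O)[N:5]1[N:1](C)[CH2:8][CH2:7][C@H:6]1[N+](=O)[O-]` is a saturated ring of five atoms with two neighbouring nitrogens. To reach it, C8-C7 forms and N5-C6 forms, while C8-N1 drops to a single bond and C7-C6 drops to a single bond.

From the structures alone, the forecaster reasoned that the nitro-bearing alkene would accept electrons at its unsubstituted end. It reasoned that the dipole would offer them from its carbon terminus, since the acetyl group should deactivate the nitrogen terminus, but it probably mistook the nucleophilic end, which in an azomethine imine is normally the terminal nitrogen, even when acylated. The forecaster expected charge to shift toward the alkene and to be taken up next to the nitro group. The forecaster thought the dipole would need little distortion, and it thought the alkene small enough to approach freely, so that the barrier should be low for a cycloaddition. For the reaction energy the forecaster argued that the exchange of two pi bonds for two sigma bonds should release much energy. It expected this release to be trimmed by the loss of the dipole's delocalisation and by a weak nitrogen-nitrogen bond in the ring.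

A barrier needs a convention before it has a value: barriers are counted from the separated molecules; unless something else is named they are given in electronic energy, in the gas phase, at ωB97M-V/def2-TZVP//B3LYP-D3(BJ)/def2-SVP. For the exo saddle point the calculation finds a barrier in electronic energy above the separated molecules at ωB97M-V/def2-TZVP//B3LYP-D3(BJ)/def2-SVP in the gas phase that comes to 6.2 kcal/mol. On this height, the blind forecast of 9.0 kcal/mol for the barrier in electronic energy above the separated molecules at ωB97M-V/def2-TZVP//B3LYP-D3(BJ)/def2-SVP in the gas phase was 2.8 kcal/mol too high. The ring closure as a whole comes with a reaction energy of -52.5 kcal/mol in electronic energy between the separate, relaxed molecules of the two sides at ωB97M-V/def2-TZVP//B3LYP-D3(BJ)/def2-SVP in the gas phase. The blind forecast of -33.0 kcal/mol for the reaction energy in electronic energy between the separate, relaxed molecules of the two sides at ωB97M-V/def2-TZVP//B3LYP-D3(BJ)/def2-SVP in the gas phase was 19.5 kcal/mol too high.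

The starting point of the count is the next setting to consider. The two partners form a complex on their way to the saddle point, and from that minimum the same saddle point shows a barrier in electronic energy above the complex of the two partners at ωB97M-V/def2-TZVP//B3LYP-D3(BJ)/def2-SVP in the gas phase that comes to 8.6 kcal/mol. At the geometry's own level, counted from the complex of the two partners the barrier in electronic energy at B3LYP-D3(BJ)/def2-SVP in the gas phase is 5.9 kcal/mol higher than counted from the separated molecules. One caution: in a basis of this size each partner borrows the other's basis functions once the two are close, which lowers the complex and the transition state by a few kcal/mol against the separated molecules (basis-set superposition).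

The level of theory is the second setting: keeping the structures of the saddle point and of the minima on both sides as B3LYP-D3(BJ)/def2-SVP gave them, the barrier in electronic energy above the separated molecules in the gas phase is -1.5 kcal/mol at B3LYP-D3(BJ)/def2-SVP, -1.1 kcal/mol at B3LYP-D3(BJ)/6-31G(d), 2.0 kcal/mol at ωB97X-D/def2-SVP and 6.2 kcal/mol at ωB97M-V/def2-TZVP. Against the level of the geometries, in electronic energy in the gas phase, the change from B3LYP-D3(BJ)/def2-SVP to ωB97X-D/def2-SVP//B3LYP-D3(BJ)/def2-SVP raises the barrier, counted from the separated molecules, by 3.4 kcal/mol. For the other double-zeta basis, in electronic energy in the gas phase, the change from B3LYP-D3(BJ)/def2-SVP to B3LYP-D3(BJ)/6-31G(d)//B3LYP-D3(BJ)/def2-SVP moves the barrier, counted from the separated molecules, by 0.4 kcal/mol, which counts as about the same.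

The medium comes last, with two continuum models for each of two solvents. For acetonitrile in the conductor-like model, going from the gas phase to a conductor-like polarizable continuum model of acetonitrile at B3LYP-D3(BJ)/def2-SVP, in electronic energy, raises the barrier, counted from the separated molecules, by 1.8 kcal/mol. With the density-based model of the same solvent, going from the gas phase to the SMD (solvation model based on density) continuum model of acetonitrile at B3LYP-D3(BJ)/def2-SVP, in electronic energy, moves the barrier, counted from the separated molecules, by 0.9 kcal/mol, which counts as about the same. For toluene, going from the gas phase to a conductor-like polarizable continuum model of toluene at B3LYP-D3(BJ)/def2-SVP, in electronic energy, raises the barrier, counted from the separated molecules, by 1.1 kcal/mol. In the remaining case, going from the gas phase to the SMD (solvation model based on density) continuum model of toluene at B3LYP-D3(BJ)/def2-SVP, in electronic energy, moves the barrier, counted from the separated molecules, by 0.7 kcal/mol, which counts as about the same.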